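On seeing `[H]/N=[C:4](/C)[CH:5]1[CH:8]=[C:2]1C>>[H]/N=[C:4](/C)[C:2]1(C)[CH:8]=[CH:5]1`, the forecaster thought of one group sliding across one ring bond. Both drawn molecules hold a three-membered carbon ring. In the reactant the imidoyl carbon C4 sits on C5, and the ring double bond joins C8 to C2, which carries a methyl group. In the product C4 sits on C2 beside that methyl group, and the ring double bond joins C5 to C8. C5 and C2 are directly bonded. So the C5-C4 bond breaks, the C4-C2 bond forms, C5-C8 rises to a double bond and C2-C8 drops to a single bond.

What should the transition state look like? The forecaster pictured a bridged structure with C4 partly bonded to both C5 and C2. The forecaster expected the two ends to lie close in energy, with the product slightly uphill. It concluded that the saddle point would stay essentially central, with the forming C4-C2 bond a bit longer than the breaking C5-C4 bond.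

What should the shift cost? The forecaster argued that the carbon-nitrogen double bond of the imidoyl group would take up electron density in the bridged structure and ease the shift. It judged that moving a carbon group across a small ring while the double bond relocates would be the main cost. It guessed a figure for the barrier and a length for each of the two partial bonds.

How far apart do the atoms stand at the top of the path? The calculation locates a saddle point with a single imaginary frequency of 751i cm-1. The path opens with a C5-C4 distance of 1.51 Å at the reactant end of the path. The saddle point has a C5-C4 distance of 2.37 Å at the transition state. The forecast of 2.05 Å for C5-C4 was 0.32 Å too short. For the bond that forms, the same structure has a C4-C2 distance of 2.34 Å. The forecast of 2.15 Å for C4-C2 was 0.19 Å too short. The path closes with a C4-C2 distance of 1.53 Å at the product end of the path. C4-C2 at the transition state, 2.34 Å, and C5-C4, 2.37 Å, are about the same. The path runs in one stage, and along the path C5-C4 changes before C4-C2.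

How high is that saddle point? Unless something else is named, an energy here is an electronic energy at ωB97M-V/def2-TZVP on geometries from B3LYP-D3(BJ)/def2-SVP in the gas phase, and a barrier is counted from the minimum at the reactant end of the path. The reaction itself comes with a 5.8 kcal/mol reaction energy in electronic energy between the minima at the two ends of the path at ωB97M-V/def2-TZVP//B3LYP-D3(BJ)/def2-SVP in the gas phase. With the saddle point and the minima on both sides kept as optimised at B3LYP-D3(BJ)/def2-SVP, the barrier in electronic energy above the minimum at the reactant end of the path in the gas phase comes to 81.2 kcal/mol at B3LYP-D3(BJ)/def2-SVP, 86.4 kcal/mol at M06-2X/def2-TZVP and 87.1 kcal/mol at ωB97M-V/def2-TZVP. The blind forecast of 40.0 kcal/mol for the barrier in electronic energy above the minimum at the reactant end of the path at ωB97M-V/def2-TZVP//B3LYP-D3(BJ)/def2-SVP in the gas phase was 47.1 kcal/mol too low.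

What do the atoms carry on the way up? By bond order is meant the Wiberg bond order in the IAO basis, by charge the IAO charge, at B3LYP-D3(BJ)/def2-SVP. The migrating carbon has 0.17 e on C4 at the reactant end of the path and -0.04 e on C4 at the transition state. The ring carbon it leaves has -0.16 e on C5 at the reactant end of the path and -0.02 e on C5 at the transition state. The ring carbon it reaches has 0.05 e on C2 at the reactant end of the path and 0.16 e on C2 at the transition state.

Where on the path does the saddle point stand? C4-C2 makes up 56% of the stretching of the two forming and breaking bonds in the imaginary mode, and C5-C4 makes up 44% of the stretching of the two forming and breaking bonds in the imaginary mode. The optimised structure has C4-C2 with a bond order of 0.17 at the transition state and C5-C4 with a bond order of 0.16. Inside the ring it has C5-C8 with a bond order of 1.18 and C2-C8 with a bond order of 1.11. C4-C2 stands at 15% of its change in bond order, while C5-C4 stands at 86% of its change in bond order. The two bonds show a synchronicity of 0.30 at the transition state. On average the two forming and breaking bonds stand at 50% of their change in bond order at the transition state. As to the position of the saddle point, the blind forecast that the transition state would be central holds: the saddle point is central.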